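In `Br/[CH:5]=[CH:4]/[CH:3]=[CH2:7].Fc1ccc([CH:6]=[O:8])cc1>>Fc1ccc([C@H:6]2[C@@H:5](Br)[CH:4]=[CH:3][CH2:7][O:8]2)cc1` a bromine atom sits on C5, at one end of the four-carbon chain of the left-hand molecule, and the other end, C7, is a methylene end. The aldehyde carbon C6 carries a para-fluorophenyl group and is double-bonded to O8.

The step drawn here, read from left to right, is a hetero-Diels-Alder reaction of a diene with a heterodienophile.

Which bonds change? Two bonds form: C5-C6 joins the aldehyde carbon to the bromine-bearing carbon, and C7-O8 joins the oxygen to the methylene end. C6-O8 drops to a single bond, C5-C4 and C3-C7 each drop to a single bond, and C4-C3 rises to a double bond. The drawn product is a six-membered ring that holds O8, with the bromine on C5 right next to the aryl-bearing C6.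

What shape does the saddle point take? It was optimised, along with the minima on both sides, at B3LYP-D3(BJ)/def2-SVP in the gas phase. There the reacting atoms form a ring of six atoms, and the shape is endo.

How high is that saddle point? What follows is electronic energy at B3LYP-D3(BJ)/def2-SVP in the gas phase, with each barrier counted from the separated molecules, wherever nothing else is named. The step has a 20.0 kcal/mol barrier above the separated molecules, in electronic energy at B3LYP-D3(BJ)/def2-SVP in the gas phase. Its balance is a reaction energy that comes to -22.5 kcal/mol between the separate, relaxed molecules of the two sides, in electronic energy at B3LYP-D3(BJ)/def2-SVP in the gas phase.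

How far do these numbers depend on the level? Each level from here on is a single point on those same geometries.

Take the basis set alone: what does B3LYP-D3(BJ)/def2-TZVP make of the step? Its single point returns a 23.9 kcal/mol barrier above the separated molecules, in electronic energy at B3LYP-D3(BJ)/def2-TZVP//B3LYP-D3(BJ)/def2-SVP in the gas phase. For the step as a whole it yields a reaction energy that comes to -16.3 kcal/mol between the separate, relaxed molecules of the two sides, in electronic energy at B3LYP-D3(BJ)/def2-TZVP//B3LYP-D3(BJ)/def2-SVP in the gas phase. With B3LYP-D3(BJ)/def2-SVP as the reference, B3LYP-D3(BJ)/def2-TZVP//B3LYP-D3(BJ)/def2-SVP gives a barrier, counted from the separated molecules, that is 3.9 kcal/mol higher, in electronic energy in the gas phase.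

What of B3LYP/6-31G(d)? Here the step carries a 30.9 kcal/mol barrier above the separated molecules, in electronic energy at B3LYP/6-31G(d)//B3LYP-D3(BJ)/def2-SVP in the gas phase. Its balance is a reaction energy that comes to -13.5 kcal/mol between the separate, relaxed molecules of the two sides, in electronic energy at B3LYP/6-31G(d)//B3LYP-D3(BJ)/def2-SVP in the gas phase. With B3LYP-D3(BJ)/def2-SVP as the reference, B3LYP/6-31G(d)//B3LYP-D3(BJ)/def2-SVP gives a barrier, counted from the separated molecules, that is 10.9 kcal/mol higher, in electronic energy in the gas phase.

Three levels remain. What does PBE0-D3(BJ)/def2-TZVP give? The saddle point stands at a 21.0 kcal/mol barrier above the separated molecules, in electronic energy at PBE0-D3(BJ)/def2-TZVP//B3LYP-D3(BJ)/def2-SVP in the gas phase, and the two sides are set apart by a reaction energy that comes to -25.6 kcal/mol between the separate, relaxed molecules of the two sides, in electronic energy at PBE0-D3(BJ)/def2-TZVP//B3LYP-D3(BJ)/def2-SVP in the gas phase. With B3LYP-D3(BJ)/def2-SVP as the reference, PBE0-D3(BJ)/def2-TZVP//B3LYP-D3(BJ)/def2-SVP moves the barrier, counted from the separated molecules, by no more than 1.0 kcal/mol, in electronic energy in the gas phase: the two values count as about the same.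

And M06-2X/def2-TZVP? This single point returns a 24.9 kcal/mol barrier above the separated molecules, in electronic energy at M06-2X/def2-TZVP//B3LYP-D3(BJ)/def2-SVP in the gas phase. The step as a whole has a reaction energy that comes to -24.0 kcal/mol between the separate, relaxed molecules of the two sides, in electronic energy at M06-2X/def2-TZVP//B3LYP-D3(BJ)/def2-SVP in the gas phase. With B3LYP-D3(BJ)/def2-SVP as the reference, M06-2X/def2-TZVP//B3LYP-D3(BJ)/def2-SVP gives a barrier, counted from the separated molecules, that is 4.9 kcal/mol higher, in electronic energy in the gas phase.

What remains is ωB97X-D/def2-TZVP. The step there has a 27.6 kcal/mol barrier above the separated molecules, in electronic energy at ωB97X-D/def2-TZVP//B3LYP-D3(BJ)/def2-SVP in the gas phase. Its balance is a reaction energy that comes to -21.4 kcal/mol between the separate, relaxed molecules of the two sides, in electronic energy at ωB97X-D/def2-TZVP//B3LYP-D3(BJ)/def2-SVP in the gas phase. With B3LYP-D3(BJ)/def2-SVP as the reference, ωB97X-D/def2-TZVP//B3LYP-D3(BJ)/def2-SVP gives a barrier, counted from the separated molecules, that is 7.6 kcal/mol higher, in electronic energy in the gas phase.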